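Begin with what the forecaster could see: the structures and the bonds that change. Any number of the calculation lay out of its sight. The reaction as drawn is `COc1c(C(N[C@H]2C[N:7](C3CCCCC3)CC2)=O)cc(c(c1)N(C)C)Cl.C=C[CH2:4][Br:1]>>C=C[CH2:4][N@+:7]1(C2CCCCC2)CC[C@@H](NC(=O)c2cc(Cl)c(N(C)C)cc2OC)C1.[Br-:1]`. The drawing shows a halide displacement at carbon by a tertiary amine. What can you read off directly? In the substrate, N7 carries a cyclohexyl group and belongs to a ring. In the allyl bromide, Br1 sits on C4, and C4 stands next to the vinyl group. N7-C4 forms and C4-Br1 breaks, so two neutral molecules give a cation and a bromide anion.

What did the forecaster make of that? The forecaster reasoned that only the attraction between the two ions and the polarisability of the large substrate would ease this separation of charge. It expected C4-Br1 to be clearly stretched at the saddle point for that reason. The forecaster thought the vinyl group would lower the barrier through overlap of its pi system with the nearly planar carbon C4. The forecaster judged that the cyclohexyl group on N7 would obstruct the approach and would push the new bond to a somewhat longer separation at the saddle point. The forecaster reasoned that the amide hydrogen could lean toward the departing bromide for a modest benefit. It also assumed a free-energy cost for bringing the two molecules together. The forecaster concluded with one figure for the barrier and one length at the saddle point for each of N7-C4 and C4-Br1.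

Turn now to the calculation: gas-phase free energy (low modes treated after Grimme, 1 atm and 298 K) is meant, measured from the separate molecules, unless noted. The source of energies and structures is a neural network potential, OrbMol v2.

How high does the barrier lie? This step carries a 37.8 kcal/mol barrier. The blind guess of 26.0 kcal/mol for the barrier was 11.8 kcal/mol too low. The barrier rests on a single starting conformer.

Now for the two bonds, and one definition you will need: charges and Wiberg bond orders were taken from GFN2-xTB. Take the bond to bromine. The optimised structure of the reactant has C4-Br1 at 1.96 Å at the reactant end of the path. The saddle point shows a C4-Br1 distance of 2.60 Å at the saddle. The guess of 2.48 Å for C4-Br1 proved 0.12 Å too short. Bond orders offer a second measure of that same picture, and here you find a C4-Br1 bond order of 0.42, beside an N7-C4 bond order of 0.37.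

What about N7-C4, the bond that forms? In the computed structures you can set N7-C4 at 1.52 Å at the product end beside N7-C4 of length 1.98 Å at the transition state. The guess of 2.08 Å for N7-C4 lay 0.10 Å too long. The potential was built to copy ωB97M-V/def2-TZVPD.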